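The forecaster had the drawing to work from: the structures, the bonds that change, and the level and medium that were asked for. It had no number from the calculation, so no length, no energy and no charge.

The step as drawn is `COC[CH2:1][C:8](C)(C)[O:3][C:2](SC)=[S:7]>>COC[CH:1]=[C:8](C)C.CS[C:2](=[O:3])[SH:7]`.

As drawn, from left to right, this step is a Chugaev elimination.

Reading the left side atom by atom, C8 carries two methyl groups and O3. C1 carries H1, a second hydrogen and the methoxymethyl chain. O3 is joined to C2, and C2 bears the methylthio group and the doubly bonded sulfur S7. Comparing the two sides of the drawing, H1 has to move from C1 to S7. H1-S7 forms, and H1-C1 and C8-O3 break. In the drawn products C1-C8 rises to a double bond, O3-C2 rises to a double bond, and C2-S7 drops to a single bond. One product is the alkene `COC[CH:1]=[C:8](C)C`, and the other is the sulfur-bearing fragment `CS[C:2](=[O:3])[SH:7]`. The reacting atoms H1, C1, C8, O3, C2 and S7 form a ring of six atoms at the transition state.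

The forecaster reasoned that S7 would reach over and take H1 from C1 as C8-O3 broke. The forecaster thought the thiocarbonyl sulfur would be a weak base, and it reasoned that C8-O3 would therefore loosen ahead of the hydrogen transfer. The forecaster pictured positive charge building on C8 at the transition state. The two methyl groups on C8 should stabilise that charge, and they should push C8-O3 further along. A tertiary centre of this kind should also bring the barrier down from that of a primary or secondary case. The forecaster concluded that C8-O3 should be strongly stretched at the transition state. H1-C1 should be moderately lengthened, since the hydrogen transfer should trail behind. Overall the forecaster expected the transition state to be central along the path.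

Start at the carbon that gives up the hydrogen. The calculation has H1-C1 measuring 1.10 Å at the reactant end of the path, and the optimised saddle point has H1-C1 measuring 1.19 Å at the transition state.

The forecast of 1.36 Å for H1-C1 came out 0.17 Å too long.

Now the carbon-oxygen bond, with C8-O3 measuring 1.47 Å at the reactant end of the path and then C8-O3 measuring 2.20 Å at the transition state.

The forecast of 2.05 Å for C8-O3 came out 0.15 Å too short, which counts as a hit.

The sulfur that takes up the hydrogen shows H1-S7 measuring 1.92 Å, against H1-S7 measuring 1.36 Å at the product end of the path. The saddle point also has an angle H1-C1-C8-O3 of 1° at the transition state.

Distances are one view of the ring, and electron sharing is another. By bond order is meant the Wiberg bond order in the IAO basis, by charge the IAO charge, at B3LYP-D3(BJ)/def2-SVP. On that footing the saddle point carries an H1-C1 bond order of 0.65 at the transition state, a C8-O3 bond order of 0.21 and an H1-S7 bond order of 0.25. The bond order of C8-O3 at the transition state, 0.21, is smaller than that of H1-C1, 0.65. Elsewhere in the ring the saddle point shows a C1-C8 bond order of 1.23 at the transition state, an O3-C2 bond order of 1.53 and a C2-S7 bond order of 1.30.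

For a chemist who wants to know where the electrons have gone, the oxygen is the atom to check: O3 carries a charge of -0.31 e on O3 at the reactant end of the path, and then a charge of -0.47 e on O3 at the transition state. At the carbon it is leaving, the figures are a charge of 0.24 e on C8 at the reactant end of the path and a charge of 0.27 e on C8 at the transition state.

Next comes the progress of each bond. C8-O3 has covered 75% of the way to its product bond order. H1-C1 has covered 31% of the way to its product bond order. H1-S7 has covered 26% of the way to its product bond order. As for the sequence, along the path C8-O3 changes before H1-C1, and along the path C8-O3 changes before H1-S7. Along the path H1-C1 and H1-S7 change together. The path has a single stage. The three forming and breaking bonds have made 44% of their change in bond order on average at the transition state.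

The blind forecast that the transition state would be central holds: the saddle point is central.

That leaves the cost of the step, the figure a synthetic chemist looks for. Unless the sentence names something else, read every energy as electronic energy at ωB97X-D/def2-TZVP on geometries from B3LYP-D3(BJ)/def2-SVP in the gas phase and every barrier as measured from the minimum at the reactant end of the path. From one end of the path to the other the calculation gives a reaction energy of 4.9 kcal/mol in electronic energy between the minima at the two ends of the path at ωB97X-D/def2-TZVP//B3LYP-D3(BJ)/def2-SVP in the gas phase. The climb to the saddle point comes to a 30.7 kcal/mol barrier in electronic energy above the minimum at the reactant end of the path at ωB97X-D/def2-TZVP//B3LYP-D3(BJ)/def2-SVP in the gas phase.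

The blind forecast of 33.0 kcal/mol for the barrier in electronic energy above the minimum at the reactant end of the path at ωB97X-D/def2-TZVP//B3LYP-D3(BJ)/def2-SVP in the gas phase came out 2.3 kcal/mol too high.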